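Two new bonds have to be made in `[CH:3]#[N+:9][NH-:7].C[Si](C)(C)CC[C:4]#[CH:1]>>C[Si](C)(C)CC[c:4]1[cH:3][n:9][nH:7][cH:1]1`: C3-C4 and N7-C1. No bond has to break outright. C3-N9 in `C#[N+][NH-]` and C4-C1 in `C#CCC[Si](C)(C)C` are drawn as triple bonds, and on the right of the arrow both stand in the ring. The step drawn here, read from left to right, is a 1,3-dipolar cycloaddition of a nitrile imine to an alkyne.

Take the nitrile imine atom by atom. C3 carries one hydrogen, N9 stands between C3 and N7 with the formal plus charge, and N7 carries one hydrogen and the formal minus charge. In the alkyne, C1 is the end carbon with its hydrogen, and C4 bears the two-carbon chain that ends in the trimethylsilyl group. The drawn product `C[Si](C)(C)CC[c:4]1[cH:3][n:9][nH:7][cH:1]1` is a five-membered ring. Walking round it gives C4, C3, N9, N7, C1 and back to C4. The part a synthetic chemist cares about is where the chain lands: it stays on C4, which is joined to C3 in the ring, while the end carbon C1 is joined to N7. N7 keeps its hydrogen, C1 and C3 keep theirs, and the chain on C4 is the only substituent on the ring.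

The gaps C3-C4 and N7-C1 and the height of the climb are what to watch. For the numbers from here on, the level is B3LYP-D3(BJ)/def2-SVP in the gas phase, the energies are given in electronic energy and a barrier is counted from the complex of the two partners, unless something else is named. Bond orders are Wiberg bond orders in the IAO basis.

How high is the climb to make these two bonds? The climb comes out as a 13.6 kcal/mol barrier at B3LYP-D3(BJ)/def2-SVP in the gas phase, in electronic energy, above the complex of the two partners. Next to it stands a 14.0 kcal/mol barrier at ωB97M-V/def2-TZVP//B3LYP-D3(BJ)/def2-SVP in the gas phase, in electronic energy, above the complex of the two partners.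

Where along the path does the transition state lie? The transition state lies at 22% of the stretch of the path in which the bonds change. How far have the forming bonds got there? The two forming bonds have made 17% of their change in bond order at the transition state, on average: by that measure (under 40% early, over 60% late) it is early; where it lies on the way, in per cent of the stretch, is another measure.

Now look at the atoms C3 and C4, and N7 and C1: 22% of the way along the stretch of the path in which the bonds change, the electronic energy at B3LYP-D3(BJ)/def2-SVP in the gas phase lies 13.6 kcal/mol above the complex of the two partners; C3-C4 measures 2.31 Å (bond order 0.24), N7-C1 measures 2.41 Å (0.21). Along the path the bonds change in one stage. Then turn to C3-C4 and N7-C1 once more: 100% of the way along the stretch of the path in which the bonds change, the electronic energy at B3LYP-D3(BJ)/def2-SVP in the gas phase lies 92.4 kcal/mol below the complex of the two partners; C3-C4 measures 1.44 Å (bond order 1.25), N7-C1 measures 1.44 Å (1.19). From the point at 100% of that stretch the energy has 9.4 kcal/mol yet to fall to the minimum at the product end of the path. The step has a reaction energy of -101.8 kcal/mol at B3LYP-D3(BJ)/def2-SVP in the gas phase, in electronic energy, between the minima at the two ends of the path.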